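How high is the barrier of this step, and what does its transition state look like?

Let us begin with what a forecaster could see and what it could not. It had the structures of both sides, the bonds that change, the level of theory, the medium and the question, and it had no number from the calculation. You can start from the same place. The reaction as drawn is `O=[N+]([O-])c1ccc([C:1]([O:8][CH2:9][CH:7]=[CH2:4])=[S:3])cc1>>O=[N+]([O-])c1ccc([C:1](=[O:8])[S:3][CH2:4][CH:7]=[CH2:9])cc1`.

As drawn, from left to right, this step is a concerted [3,3] rearrangement of an O-allylic thiono compound to the S-allylic thiolo compound.

Read the left side slowly. C1 carries the para-nitrophenyl ring, a double bond to S3 and a single bond to O8. O8 is bonded to C9, a methylene carbon, and C9 is bonded to C7, which carries a double bond to the terminal carbon C4. On the right side, C1 has a double bond to O8 and a single bond to S3, and S3 is bonded to C4. So S3-C4 forms and O8-C9 breaks. The drawn double bonds move as well: C1-O8 rises to a double bond and S3-C1 drops to a single bond, while C9-C7 rises to a double bond and C7-C4 drops to a single bond. Follow the atoms S3, C1, O8, C9, C7 and C4, and you have a chain whose two ends meet, so the reacting atoms form a ring of six. The question named a boat: at the saddle point these six atoms lie roughly as in the boat form of cyclohexane, not as in its chair form.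

From there the forecaster reasoned toward a barrier. It reasoned that a boat should lie above a chair, since the ends of the two fragments would eclipse each other. The forecaster expected the barrier of a chair form plus that boat cost. The forecaster argued that a carbon-sulfur double bond giving way to a much stronger carbon-oxygen double bond should make the product far more stable than the reactant. From that it expected an early transition state, one that would still resemble the reactant. It expected the new S3-C4 bond to be still long, since a large atom like sulfur should begin bonding at long range. It expected the O8-C9 bond to be stretched past a normal single bond and still partly intact.

Now the calculation. What follows is free energy (harmonic, 1 M) at ωB97M-V/def2-TZVP on geometries from B3LYP-D3(BJ)/def2-SVP in the gas phase wherever nothing else is named, with each barrier counted from the reactant at its lowest located minimum. The path runs in one stage. Overall the step carries a -13.4 kcal/mol reaction energy in free energy (harmonic, 1 M) between the separate, relaxed molecules of the two sides at ωB97M-V/def2-TZVP//B3LYP-D3(BJ)/def2-SVP in the gas phase. The climb to the saddle point comes out as a barrier of 31.0 kcal/mol in free energy (harmonic, 1 M) above the reactant at its lowest located minimum at ωB97M-V/def2-TZVP//B3LYP-D3(BJ)/def2-SVP in the gas phase. The blind forecast of 29.0 kcal/mol for the barrier in free energy (harmonic, 1 M) above the reactant at its lowest located minimum at ωB97M-V/def2-TZVP//B3LYP-D3(BJ)/def2-SVP in the gas phase came out 2.0 kcal/mol too low, which counts as a hit.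

The new sulfur-carbon bond is the one to look at now. Computed lengths for this bond are S3-C4 at 1.84 Å at the product end of the path and S3-C4 at 2.56 Å at the transition state. The forecast of 2.60 Å for S3-C4 came out 0.04 Å too long, which counts as a hit.

The bond that breaks comes next. Its computed lengths are O8-C9 at 1.44 Å at the reactant end of the path and O8-C9 at 1.91 Å at the transition state. The forecast of 1.95 Å for O8-C9 came out 0.04 Å too long, which counts as a hit.

To go beyond lengths we need two further measures. The charges are IAO charges and the bond orders are of Wiberg's kind, in the IAO basis, at B3LYP-D3(BJ)/def2-SVP. The two bonds that form and break show a bond order of 0.32 for S3-C4 at the transition state and a bond order of 0.42 for O8-C9. Around C1 the computed values are a bond order of 1.44 for C1-O8 and a bond order of 1.39 for S3-C1. Around C7 they are a bond order of 1.36 for C9-C7 and a bond order of 1.54 for C7-C4.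

The charges are best read in pairs, one atom at a time. The oxygen in the ring shows a charge of -0.29 e on O8 at the reactant end of the path and a charge of -0.38 e on O8 at the transition state. The sulfur shows a charge of -0.16 e on S3 at the reactant end of the path and a charge of -0.16 e on S3 at the transition state. The terminal carbon that meets sulfur shows a charge of -0.26 e on C4 at the reactant end of the path and a charge of -0.18 e on C4 at the transition state. The methylene carbon that leaves oxygen shows a charge of -0.05 e on C9 at the reactant end of the path and a charge of -0.08 e on C9 at the transition state.

That leaves the look of the transition state. Counted as progress along the path, S3-C4 stands at 32% of its change in bond order, and O8-C9 stands at 53% of its change in bond order. At the transition state, S3-C4 is less advanced than O8-C9. The two forming and breaking bonds have made 43% of their change in bond order on average at the transition state. The blind forecast that the transition state would be early does not hold: this is a central transition state.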